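The step `C=[C:6]([N:1]=[C:2](N)N)[N:7](C)N>>C=[C:6]=[N:1][C:2](N)(N)[N:7](C)N` starts from a molecule whose carbon C6 carries three groups: a methylene end joined by a double bond, the nitrogen N7 and the nitrogen N1. A class here gathers steps in which the same bonds change; in this step a carbon-nitrogen bond forms, a carbon-nitrogen bond breaks, a carbon-nitrogen single bond becomes a double bond and a carbon-nitrogen double bond becomes a single bond; its fellow members are steps that start from one molecule, from a public data set, recomputed here. The sorting looks at the changing bonds and at which of them share an atom, at nothing beyond in the molecule; the members hold up to 10 non-hydrogen atoms.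

N7 bears a methyl group and an amino group besides its bond to C6, so a nitrogen-nitrogen bond stands next to the reacting atoms. N1 has only two neighbours: a single bond links it to C6, and a double bond links it to C2. C2 carries two amino groups as well, so three nitrogens surround it in the reactant. N1 stands between C6 and C2, which places two atoms between N7 and C2 along the chain N7, C6, N1, C2. The change is a shift of N7, with its methyl and amino groups, from C6 to C2 across N1. N7-C2 forms and N7-C6 breaks, while C2-N1 drops to a single bond and C6-N1 rises to a double bond. N7, C6, N1 and C2 make up a ring of four atoms at the saddle point. The product has a cumulated chain in which C6 is doubly bound to both the methylene carbon and N1, and C2 now bears four nitrogens by single bonds: N1, N7 and the two amino groups.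

Both barriers are electronic energies in the gas phase, counted from the minimum at the reactant end of the path, on geometries from B3LYP-D3(BJ)/def2-SVP. This step's barrier is 57.4 kcal/mol at B3LYP-D3(BJ)/def2-SVP and 54.0 kcal/mol at ωB97M-V/def2-TZVP: it moves by -3.4 kcal/mol. Eight of ten of the 116 steps of its class computed alike show a move between -3.4 kcal/mol and +0.4 kcal/mol, with a median of -1.3 kcal/mol: this step lies at the lower edge of that span. A median move of -1.3 kcal/mol is less than the scatter around it: the allowance counts for more than the median; take the barrier at B3LYP-D3(BJ)/def2-SVP of a next step computed alike and add the median of its class; the barrier at ωB97M-V/def2-TZVP should lie within 2.1 kcal/mol of that: eight of ten or more of the counted steps lay inside. Taken as it is, this step's barrier at B3LYP-D3(BJ)/def2-SVP misses the one at ωB97M-V/def2-TZVP by 3.4 kcal/mol; once the median is added the distance is 2.1 kcal/mol (the sum: 56.1 kcal/mol): within the allowance. This step belongs to the 116 steps counted.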